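`[H]/N=[C:5](/C=C)[OH:2].[CH:7]#[CH:1]`

At the saddle point of this step the reacting atoms C5, C7, C1 and O2 form a ring of four atoms. The drawn structures tell which bonds change there. In `[H]/N=[C:5](\[OH:2])C=C`, C5 carries the hydroxyl oxygen O2, a vinyl group and a doubly bonded nitrogen. The partner `[CH:7]#[CH:1]` brings C7 and C1, joined by a triple bond. In the product `[H]/N=[C:5](C=C)\[CH:7]=[CH:1]/[OH:2]`, C5 is bonded to C7 and O2 is bonded to C1, so the two carbons of the former triple bond now stand between C5 and O2. The new bonds C5-C7 and C1-O2 form, C5-O2 breaks, and C1-C7 ends as a double bond. The vinyl group and the nitrogen stay on C5 throughout.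

The saddle point and the minima on both sides were optimised at B3LYP-D3(BJ)/def2-SVP. Every other level here is a single point on those structures. How high is the saddle point above the separated molecules at the level of the geometry, and what do the other levels give for it? Unless something else is named, an energy here is an electronic energy at B3LYP-D3(BJ)/def2-SVP in the gas phase, and a barrier is counted from the separated molecules. For this step the calculation finds a 59.3 kcal/mol barrier in electronic energy above the separated molecules at B3LYP-D3(BJ)/def2-SVP in the gas phase. A single point on those structures gives a 63.8 kcal/mol barrier in electronic energy above the separated molecules at B3LYP/def2-SVP//B3LYP-D3(BJ)/def2-SVP in the gas phase. The remaining level yields a 63.5 kcal/mol barrier in electronic energy above the separated molecules at ωB97M-V/def2-TZVP//B3LYP-D3(BJ)/def2-SVP in the gas phase.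

How large is each shift against the level of the geometry, and which way does it go? Set against B3LYP-D3(BJ)/def2-SVP, B3LYP/def2-SVP//B3LYP-D3(BJ)/def2-SVP raises the barrier, counted from the separated molecules, by 4.4 kcal/mol, both in electronic energy in the gas phase. For the other single point, set against B3LYP-D3(BJ)/def2-SVP, ωB97M-V/def2-TZVP//B3LYP-D3(BJ)/def2-SVP raises the barrier, counted from the separated molecules, by 4.2 kcal/mol, both in electronic energy in the gas phase.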